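At the reactant end of the path stands the left side of this reaction: `C[N:7]([C:6](C(F)F)=[O:3])[SiH:8](C)C>>C/[N:7]=[C:6](\C(F)F)[O:3][SiH:8](C)C`. On that side N7 has three neighbours: its methyl group, C6 and Si8. C6 also has three: N7, O3 and the carbon of the difluoromethyl group, and its double bond goes to O3. O3 has C6 as its only neighbour. Si8 carries two methyl groups and a hydrogen besides N7. On the right side of the arrow, Si8 carries the same three groups, but its fourth neighbour is O3. N7 now has two neighbours, and the double bond of C6 goes to N7.

The step drawn here, read from left to right, is a 1,3-shift of a silyl group from nitrogen to oxygen.

Reading the two sides against each other gives the changes. Si8-O3 forms and Si8-N7 breaks. N7-C6 rises to a double bond, and C6-O3 drops to a single bond. The silicon atom starts on one neighbour of C6 and ends on the other, and the bonds to the methyl and difluoromethyl groups stay as drawn.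

That leaves four questions open. Where along the stretch of the path in which the bonds change does the transition state lie? How high does the energy stand there? Do Si8-O3 and Si8-N7 change together or one after the other? And where does the product end stand relative to the reactant end?

Two conventions come in here, and they hold for all that comes. Unless something else is named, an energy here is an electronic energy at B3LYP-D3(BJ)/def2-SVP in the gas phase, and a barrier is counted from the minimum at the reactant end of the path. Bond orders are Wiberg bond orders in the IAO basis and charges are IAO charges.

The place of the transition state comes next. The transition state comes at 42% of the stretch of the path in which the bonds change, and judged by how far the bond changes have come, the transition state is central. At that point the eye goes to silicon and its two bonds, the one to oxygen and the one to nitrogen. In the calculation, 42% into the stretch of the path in which the bonds change, the electronic energy at B3LYP-D3(BJ)/def2-SVP in the gas phase stands at 18.3 kcal/mol above the minimum at the reactant end of the path; Si8-O3 is 2.01 Å long (bond order 0.40), Si8-N7 is 2.04 Å long (0.44).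

The height of this point as a barrier is the next question. The climb comes out as an 18.3 kcal/mol barrier in electronic energy above the minimum at the reactant end of the path at B3LYP-D3(BJ)/def2-SVP in the gas phase. Beside it stands a 16.5 kcal/mol barrier in electronic energy above the minimum at the reactant end of the path at ωB97M-V/def2-TZVP//B3LYP-D3(BJ)/def2-SVP in the gas phase.

How many stages does the path have on its way across? The path has a single stage.

The question of the two silicon bonds remains. The mark for each is the midpoint of its change. Si8-O3 reaches half of its change at 39% of the stretch of the path in which the bonds change. Si8-N7 reaches half of its change at 47% of that stretch.

Past the top, the same two bonds are again the ones to look at, now at the close of the stretch. On the computed path, 99% into the stretch of the path in which the bonds change, the electronic energy at B3LYP-D3(BJ)/def2-SVP in the gas phase stands at 7.5 kcal/mol above the minimum at the reactant end of the path; Si8-O3 is 1.76 Å long (bond order 0.67), Si8-N7 is 2.65 Å long (0.08). The point at 99% of that stretch is not the path's end: its energy stands 3.1 kcal/mol above the minimum at the product end of the path. The step has a reaction energy of 4.4 kcal/mol in electronic energy between the minima at the two ends of the path at B3LYP-D3(BJ)/def2-SVP in the gas phase.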